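Let us begin with the bonds. In `C=[C:1]([C:3](N)=O)/[CH:5]=[C:9](/N)[CH3:6]` two bonds break and one forms. C6-H6 breaks at the methyl end, C3-C1 breaks where the amide carbon is attached to the chain, and C3-H6 forms, so the hydrogen ends up on the amide carbon. What leaves? The amide group with its new hydrogen, `NC=O`. What stays? The carbon chain, `C=[C:1]=[CH:5][C:9](N)=[CH2:6]`.

Now read the chain as drawn on the two sides. C6-C9 rises to a double bond. C9-C5 drops to a single bond. C1-C5 rises to a double bond, and C1 already carries a double bond to the terminal methylene carbon, so C1 is now doubly bonded on both sides.

Count the atoms that take part: H6, C6, C9, C5, C1, C3. At the saddle point these reacting atoms form a ring of six atoms.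

The saddle point and the minima on both sides of it were optimised at B3LYP-D3(BJ)/def2-SVP. Every other level you will hear today is a single point on those geometries. You know that a barrier in a paper is always a barrier at some level. So here are your questions. How much does this barrier move when you go to M06-2X/def2-TZVP? How much when you go to ωB97M-V/def2-TZVP? And which way?

One convention, so that you can read the energies: what follows is electronic energy at B3LYP-D3(BJ)/def2-SVP in the gas phase wherever nothing else is named, with each barrier counted from the minimum at the reactant end of the path.

Take the shifts level by level. Set against B3LYP-D3(BJ)/def2-SVP, M06-2X/def2-TZVP//B3LYP-D3(BJ)/def2-SVP raises the barrier, counted from the minimum at the reactant end of the path, by 5.2 kcal/mol, both in electronic energy in the gas phase. Then the other one: set against B3LYP-D3(BJ)/def2-SVP, ωB97M-V/def2-TZVP//B3LYP-D3(BJ)/def2-SVP raises the barrier, counted from the minimum at the reactant end of the path, by 5.9 kcal/mol, both in electronic energy in the gas phase.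

Now the barriers themselves, in the same order of levels. At the geometry's own level the calculation gives a barrier of 74.0 kcal/mol in electronic energy above the minimum at the reactant end of the path at B3LYP-D3(BJ)/def2-SVP in the gas phase. Next the calculation gives a barrier of 79.2 kcal/mol in electronic energy above the minimum at the reactant end of the path at M06-2X/def2-TZVP//B3LYP-D3(BJ)/def2-SVP in the gas phase. And then it gives a barrier of 79.8 kcal/mol in electronic energy above the minimum at the reactant end of the path at ωB97M-V/def2-TZVP//B3LYP-D3(BJ)/def2-SVP in the gas phase.

What about the two ends of the path? Here you ask for the reaction energy, again level by level. For the geometry's own level the calculation gives a 36.0 kcal/mol reaction energy in electronic energy between the minima at the two ends of the path at B3LYP-D3(BJ)/def2-SVP in the gas phase. Next comes a 35.8 kcal/mol reaction energy in electronic energy between the minima at the two ends of the path at M06-2X/def2-TZVP//B3LYP-D3(BJ)/def2-SVP in the gas phase. The third result of the calculation is a 36.3 kcal/mol reaction energy in electronic energy between the minima at the two ends of the path at ωB97M-V/def2-TZVP//B3LYP-D3(BJ)/def2-SVP in the gas phase.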